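Let us start with what the forecaster could see: the drawn structures, the list of bonds that change, the method and the medium. What it could not see is any energy, any length, any bond order of the calculation.

We put the two molecules on the board. Partner A is `[CH2:8]=[N+:4]=[C-:6]C`, which bears N4, C6 and C8, and partner B is `C[CH:1]1[CH2:7]O1`, which bears C1 and C7. The whole step reads `C[CH:1]1O[CH2:7]1.C[C-:6]=[N+:4]=[CH2:8]>>C[C:6]1=[N:4][CH2:8][CH:1](C)O[CH2:7]1`. Partner B is a three-membered ring of two carbons and one oxygen, with a methyl group on C1. Partner A carries a formal negative charge on C6, which also bears a methyl group, a formal positive charge on N4, and a methylene end at C8. In the product, `C[C:6]1=[N:4][CH2:8][CH:1](C)O[CH2:7]1`, we count a six-membered ring. To get there, C1-C7 breaks, C7-C6 forms and C1-C8 forms. The oxygen stays bonded to both of its carbons throughout, so the ring opens at its carbon-carbon side.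

Now the forecast. The forecaster reasoned that a ring of this kind would normally open at a carbon-oxygen bond, where the oxygen could help the departing electron pair. It reasoned that cleaving the carbon-carbon bond would get no such help, so the cost should be very high. The forecaster thought that a saturated carbon-carbon bond would be a poor partner for the dipole. It thought that both carbon ends of the dipole would be nucleophilic, so that no push-pull polarity could ease the process. From this it expected the old ring bond to be well stretched at the saddle point, with the new bond at C7 still long. The forecaster argued that the breaking bond would be strong and that the reward of ring formation would come late. On the look of the transition state its committed guess was central.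

We turn to the geometry of the saddle point, and we begin with the new bond at C7. The optimised structure has C7-C6 at 2.19 Å at the transition state. The forecast of 2.30 Å for C7-C6 is 0.11 Å longer than the calculated value and counts as a hit. Its companion at the methylene end comes next: C1-C8 at the transition state, 2.35 Å, is longer than C7-C6, 2.19 Å. Then the ring bond that has to go. It starts as C1-C7 at 1.47 Å at the reactant end of the path, and at the top of the path we find C1-C7 at 1.78 Å at the transition state. On that stretch, the forecast of 2.20 Å for C1-C7 is 0.42 Å longer than the calculated value.

How far have the bonds come in electronic terms? A word on the definitions before we go on: bond orders are Wiberg bond orders in the IAO basis and charges are IAO charges, at B3LYP-D3(BJ)/def2-SVP. With that settled, C1-C7 has made 39% of its change in bond order at the transition state, and C7-C6 has made 35% of its change in bond order. For the third bond, C1-C8 has made 32% of its change in bond order. Across the set, the three forming and breaking bonds have made 35% of their change in bond order on average. This brings us to the place of the saddle point along the path: the blind forecast that the transition state would be central does not hold: this is an early transition state.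

The motion across the top is marked by a single imaginary frequency of 710i cm-1, and of the stretching of the three forming and breaking bonds in the imaginary mode, C1-C7 makes up 57%.

What remains is the height. For the convention, energies are given in electronic energy at ωB97M-V/def2-TZVP//B3LYP-D3(BJ)/def2-SVP in the gas phase, unless something else is named, and a barrier is counted from the complex of the two partners. From end to end, the calculation gives a reaction energy in electronic energy between the minima at the two ends of the path at ωB97M-V/def2-TZVP//B3LYP-D3(BJ)/def2-SVP in the gas phase that comes to -75.8 kcal/mol. The climb itself comes out as a barrier of 53.2 kcal/mol in electronic energy above the complex of the two partners at ωB97M-V/def2-TZVP//B3LYP-D3(BJ)/def2-SVP in the gas phase. The blind forecast of 48.0 kcal/mol for the barrier in electronic energy above the complex of the two partners at ωB97M-V/def2-TZVP//B3LYP-D3(BJ)/def2-SVP in the gas phase lies 5.2 kcal/mol under the calculated value.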